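Bonds to make and break in `c1cc([C:1]#[N+:9][CH-:5]/[CH:7]=[CH:10]\[CH3:6])ccn1>>c1cc(/[CH:1]=[N:9]/[CH:5]=[CH:7]\[CH:10]=[CH2:6])ccn1`: H6-C1 forms and H6-C6 breaks. The step drawn here, read from left to right, is a [1,6] shift of hydrogen from a methyl group, cis to the dipole on the far carbon of the vinyl group, to the nitrile carbon of a C-vinyl nitrile ylide, giving a 2-azatriene. The reactant is a neutral molecule with two formal charges: plus on N9, minus on C5. C1 carries a pyridine ring, joined at the ring carbon opposite the ring nitrogen, and a triple bond to N9; it has no hydrogen. N9 links on to C5, which bears one hydrogen and is bonded to C7. C7 and C10 share a double bond, with one hydrogen on each, and C10 carries the methyl carbon C6, whose three hydrogens include H6. The product `[CH2:6]=[CH:10]/[CH:7]=[CH:5]\[N:9]=[CH:1]\c1ccncc1` carries no formal charge. C1 now bears the former H6 and the pyridine ring and has a double bond to N9. C7-C5 rises to a double bond, C10-C7 drops to a single bond, and C6-C10 rises to a double bond, which leaves C6 as a methylene end with two hydrogens. Barriers from the reactant at its lowest located minimum, in electronic energy, in the gas phase, on geometries optimised at B3LYP-D3(BJ)/def2-SVP. From B3LYP/def2-SVP to B3LYP-D3(BJ)/def2-SVP this step's barrier goes from 15.0 kcal/mol to 12.0 kcal/mol: by -3.0 kcal/mol. Computed alike, 166 steps of its class show a median move of -1.9 kcal/mol; eight of ten are found in the span from -3.2 kcal/mol to -0.7 kcal/mol: this step lies inside that span. For a next step computed alike expect the barrier at B3LYP-D3(BJ)/def2-SVP within 1.3 kcal/mol of its barrier at B3LYP/def2-SVP plus the class's median: the sum lay that near in eight of ten or more of the steps counted. By themselves this step's two barriers differ by 3.0 kcal/mol; the class's median added gives a sum of 13.1 kcal/mol, 1.1 kcal/mol away: within the allowance. This step does not belong to the 166 steps counted.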